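In which ring of atoms do the bonds change? It is the four-membered ring of the oxetane on the left of `CCC[CH:7]1[CH2:5][O:9][CH2:4]1>>CCC[CH:7]=[CH2:4].[O:9]=[CH2:5]`, and its members are C7, C5, O9 and C4. What changes in this step is this: a carbon-carbon bond breaks, a carbon-oxygen bond breaks, a carbon-carbon single bond becomes a double bond and a carbon-oxygen single bond becomes a double bond; the class of this step holds steps that start from one molecule, taken from two public data sets and computed anew, that share one pattern of such changes with it. Membership goes by the changing bonds and by which of them share an atom, not by what else the molecule bears; the largest member has 9 non-hydrogen atoms.

What does the reactant carry at these atoms? The ring is saturated. O9 is an ether oxygen, bonded to the two methylene carbons C5 and C4, and each of these has two hydrogens. Both methylene carbons are bonded to C7, a ring carbon with one hydrogen and a propyl chain, the one substituent on the ring.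

Which ring bonds change, and how? All four of them take part. C7-C5 breaks, and O9-C4 breaks. C7-C4 rises to a double bond, and C5-O9 rises to a double bond. The two bonds that break share no atom, and the two that rise to double bonds share none either.

What comes out of the ring? Two molecules do: the alkene `[CH2:4]=[CH:7]CCC` and formaldehyde, `[CH2:5]=[O:9]`. New in the alkene is the double bond C7-C4, with C4 a terminal methylene and C7 bearing one hydrogen and the propyl chain. New in formaldehyde is the double bond C5-O9, with O9 a carbonyl oxygen bonded to C5 alone.

B3LYP-D3(BJ)/def2-SVP for energies, geometries and harmonic frequencies alike, an ideal gas at 298.15 K and 1 atm; in this class one molecule passes through the saddle point, and barriers count from the minimum at the reactant end of the path. Three terms lead from the electronic barrier to the free energy of activation: zero-point energy, thermal enthalpy, and minus the temperature times the entropy, each as a change. This step has an electronic barrier of 68.5 kcal/mol; in free energy it stands at 64.5 kcal/mol: a correction of -4.0 kcal/mol. A lone molecule gives up neither its translation nor much of its rotation on the way up, so the entropy term stays small: -0.4 kcal/mol. Over 90 counted steps of the class: a median correction of -3.5 kcal/mol, -4.6 kcal/mol to -2.7 kcal/mol for four in five; this step's correction lies inside that range. A margin of 1.1 kcal/mol around the electronic barrier less 3.5 kcal/mol took in at least four in five of these steps: keep it for a further step. Tried on this step: 68.5 kcal/mol with 3.5 kcal/mol taken off comes to 65.0 kcal/mol; the calculation gives 64.5 kcal/mol: 0.5 kcal/mol off, inside the margin.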